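`COC(OC)[CH2:1][CH2:2][N+:9](C)(C)[O-:8]`

Note to self, start from the drawing. C2 is a methylene carbon bonded to N9, and N9 carries a formal plus charge, two methyl groups and O8, which carries a formal minus charge. Next door, C1 is a second methylene carbon, bearing H1, one other hydrogen and the dimethoxymethyl group. The step as drawn: `COC(OC)[CH2:1][CH2:2][N+:9](C)(C)[O-:8]>>COC(OC)[CH:1]=[CH2:2].C[N:9](C)[OH:8]`. As drawn, from left to right, this step is a Cope elimination.

The starting material is one neutral molecule, an amine oxide `COC([CH2:1][CH2:2][N+:9](C)(C)[O-:8])OC`, with a chain running from N9 through C2 and C1 to the carbon of the dimethoxymethyl group. On the way to the products, two bonds break and one forms. H1 passes from C1 to O8: H1-C1 breaks and H1-O8 forms. C2-N9 breaks in the same step, and C1-C2 rises to a double bond. Two neutral molecules come out. In the alkene `[CH2:2]=[CH:1]C(OC)OC`, C1 bears one hydrogen and the dimethoxymethyl group, and C2 is a methylene end. In the dimethylhydroxylamine `C[N:9](C)[OH:8]`, O8 bears the former H1, and N9 has lost both formal charge and its bond to carbon C2.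

Measured from the reactant at its lowest located minimum, the two barriers share one level, B3LYP-D3(BJ)/def2-SVP, which also gave geometries and harmonic frequencies; the gas counts as ideal, 1 atm, 298.15 K; in this class one molecule passes through the saddle point. A Gibbs free energy of activation adds to the electronic barrier the changes in zero-point energy, thermal enthalpy and, times minus the temperature, entropy. This step's barrier: 18.9 kcal/mol in electronic energy, 14.0 kcal/mol in free energy; the correction is -4.9 kcal/mol. By itself the entropy term is -0.6 kcal/mol: on one molecule's way to the saddle point, translation and nearly all rotation stay as they were. The class is counted over 86 steps: their median correction is -4.5 kcal/mol, and four in five of them fall between -5.5 kcal/mol and -3.5 kcal/mol; the step told here lies inside that range. The class's lesson for a further step: electronic barrier less 4.5 kcal/mol for the barrier in free energy; a margin of 1.0 kcal/mol covered at least four in five counted steps. Checked on this step itself: 14.4 kcal/mol from the rule, 14.0 kcal/mol from the calculation, a distance of 0.4 kcal/mol, inside the margin. B3LYP-D3(BJ)/def2-SVP puts this step's electronic barrier too low: on the same geometries ωB97M-V/def2-TZVP gives 26.5 kcal/mol.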